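`[RhH2+:8]<-1<-2(<-[P:6](C(C)C)(C(C)C)CC[P:5]2(C(C)C)C(C)C)(<-[OH:2]C)<-[CH2:7]=[CH:4]1CN(C1S[C@H](c2cccs2)NN=1)C(C)=[O:1]`

Both sides of the step keep the unnamed hydride on Rh8, the phosphorus atoms P5 and P6 with their isopropyl groups and the chain between them, and the side chain on C4, where a methylene group leads to a nitrogen carrying an acetyl group and a thiadiazoline ring, and that ring bears a thienyl group: `[RhH2+:8]<-1<-2(<-[P:6](C(C)C)(C(C)C)CC[P:5]2(C(C)C)C(C)C)(<-[OH:2]C)<-[CH2:7]=[CH:4]1CN(C1S[C@H](c2cccs2)NN=1)C(C)=[O:1]>>[RhH+:8]<-1([C@H:4]([CH3:7])CN(C2S[C@H](c3cccs3)NN=2)C(=[O:1])C)(<-[P:6](C(C)C)(C(C)C)CC[P:5]1(C(C)C)C(C)C)<-[OH:2]C` What happens here is a hydride shift from a cationic rhodium dihydride to the end carbon of a bound alkene. In the starting complex Rh8 bears bis(diisopropylphosphino)ethane and methanol, and the whole carries a single positive charge, with no counterion. Behind the coordinates and energies stands a neural network potential named OrbMol v2. The start places H8 on Rh8 and sets C4 and C7 side-on to the metal as one alkene hold. The end places H8 on C7, now a methyl carbon, and leaves C4 as a carbon bonded to Rh8. C7-H8 forms while Rh8-H8 and Rh8-C7 turn into an agostic contact. The acetyl oxygen O1 belongs to the side chain, and H2 sits on the methanol oxygen.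

Does the alkene have to turn before H8 can reach C7? The alkene starts lined up with the bond from Rh8 to H8, so no turn is in the barrier. Does H8 leave the metal altogether at the end? It is not drawn, but at the end H8 and C7 are still held by Rh8, an agostic contact. Do H2 and O1 stay in contact while the hydrogen moves? The contact H2···O1 stays at 1.7 Å throughout. How far has H8 travelled along the path? Rh8-H8 is 1.61 Å at the top of the barrier, against 1.57 Å in the starting form and 1.85 Å in the final form, and Rh8-C7 measures 2.23 Å at the top of the barrier, against 2.24 Å in the starting form and 2.32 Å in the final form. In the final form C7-H8 measures 1.18 Å, and no length is given for C7-H8 at the saddle point, where the method is less sure. What happens to the carbon pair and to the angle at H8? C4-C7 is 1.38 Å in the starting form, 1.42 Å at the top of the barrier and 1.50 Å in the final form, and in the starting form the angle Rh8-H8-C7 is 72°, at the top of the barrier about 90°, in the final form 97°. What do the other bonds to the metal do? Rh8-C4 is 2.16 Å at the top of the barrier and 2.07 Å in the final form, and Rh8-P5 moves from 2.38 Å through 2.34 Å at the top of the barrier to 2.24 Å. At the top of the barrier Rh8-P6 stands at 2.32 Å; it is 2.28 Å in the starting form and 2.37 Å in the final form.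

OrbMol v2 was fitted to ωB97M-V/def2-TZVPD, and a small network taught at that level on similar steps corrected its electronic energies. The electronic energies contain no zero-point energy, and a hydrogen moves in this step. Barriers count from the starting form, in gas-phase electronic energy. The shift of H8 crosses a 2.8 kcal/mol barrier. A single initial conformer underlies the barrier. The step ends 3.0 kcal/mol below its start, and the final form faces a return barrier of 5.8 kcal/mol. In one direction, forward or back, the barrier is near the error of the method. Forms with the ligands rearranged were not computed.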